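`C[C:1](C)([CH:8]=O)[C:12](=O)[NH2:3]>>C[C:1](C)=[C:12]=O.O=[CH:8][NH2:3]` is the first reaction of this discussion, and `C[N:10]([NH2:11])[CH:5](C)[C:6](=O)O>>[H]/[N:11]=[N+:10](/C)[CH-:5]C.O=[CH:6]O` is the second reaction. When an amide with an aldehyde on its neighbouring carbon comes apart into a ketene and formamide, and a hydrazino acid comes apart into formic acid and a dipolar partner, which of the two has the higher barrier in electronic energy, and which the higher barrier in free energy?

The first reaction starts from one small molecule of eight heavy atoms. Its centre is C1, a quaternary carbon that bears two methyl groups and two carbonyl carbons. One of these, C8, is an aldehyde carbon with its oxygen and its own hydrogen. The other, C12, is the carbon of a primary amide, with its oxygen and the amino nitrogen N3. The molecule is thus an aldehyde and an amide joined through one carbon, and the two methyl groups stay untouched from one side of the arrow to the other.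

Four bonds among these atoms change. N3-C8 forms, C12-N3 breaks and C1-C8 breaks in the same step, and C1-C12 rises to a double bond. The reacting atoms C1, C8, N3 and C12 form a ring of four atoms at the transition state. The hydrogen on C8 stays on C8 and the two hydrogens on N3 stay on N3, so no bond to hydrogen is touched. What leaves is C8 with its oxygen and its hydrogen, now carrying N3: formamide, in which the former aldehyde carbon has become an amide carbon. What remains is C1 with its two methyl groups, joined to C12 and to the oxygen of C12: dimethylketene. Present at the end and absent at the start are the cumulated carbon-carbon-oxygen unit and the bond from N3 to C8; the quaternary centre and the aldehyde are gone.

The second reaction starts from a carboxylic acid with a hydrazine unit on its neighbouring carbon, again a molecule of eight heavy atoms. That neighbouring carbon is C5, which bears a methyl group, one hydrogen, the carboxyl carbon C6 and the nitrogen N10. N10 carries a methyl group of its own and is bound to the terminal nitrogen N11, which bears two hydrogens, one of them named H11.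

The reacting atoms H11, N11, N10, C5 and C6 form a ring of five atoms at the transition state. C6-H11 forms, C5-C6 breaks, N11-H11 breaks, and N10-N11 rises to a double bond. What leaves is the whole carboxyl group on C6, both oxygens included, and it takes H11 along: formic acid, in which C6 has traded its bond to C5 for a bond to hydrogen. What remains is the chain of C5, N10 and N11, with a methyl group on C5, a methyl group on N10, one hydrogen on C5 and one hydrogen on N11. The drawn product puts a formal positive charge on N10 and a formal negative charge on its neighbour C5. Present at the end and absent at the start are those two formal charges, the double bond between the nitrogens and the hydrogen on C6.

Read side by side, the drawings have a common outline. In each reaction a carbon-carbon bond breaks between a central carbon and a carbonyl carbon, a second bond breaks, a new bond forms at the carbonyl carbon that leaves, and the leaving unit is a one-carbon molecule, formamide in the first reaction and formic acid in the second. The contrast lies in the atom that travels: a nitrogen in the first reaction, passing from one carbonyl carbon to the other, and a hydrogen in the second reaction, passing from nitrogen to carbon. The species left behind also part ways: the ketene has no formal charges, and the dipolar product has two. Counted off the first drawing, the reactant has nine bonds to hydrogen: six in the methyl groups, one at the aldehyde and two at the amide nitrogen. Counted off the second drawing, it has ten: six in the methyl groups, one on the central carbon, one in the hydroxyl group and two on the terminal nitrogen.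

Set against each other, in the second reaction a hydrogen is among the atoms whose bonds form or break, in the first reaction none is; both start from one molecule and end as more than one; the two are paired because their electronic barriers lie within 5.0 kcal/mol, their heavy atoms within three, they share no molecule and are not of one class.

Each barrier is counted from the minimum at the reactant end of the path; all stand at ωB97M-V/def2-TZVP on geometries from B3LYP-D3(BJ)/def2-SVP in the gas phase. Temperature 298.15 K; zero-point and thermal terms from a frequency calculation at B3LYP-D3(BJ)/def2-SVP.

For the first reaction, in kcal/mol: 60.2 in electronic energy, 58.8 with zero-point energy, 58.5 as an enthalpy, 59.8 as a free energy (harmonic, 1 atm), 59.2 as a free energy (low modes after Grimme, 1 M).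

The second reaction's barrier in kcal/mol: electronic energy 62.1; with zero-point energy 57.6; enthalpy 57.7; free energy (harmonic, 1 atm) 57.6; free energy (low modes after Grimme, 1 M) 57.3.

Moving the standard state from 1 atm to 1 M leaves both free-energy barriers as they are: in each reaction one species goes in and one saddle point comes out. What is left of the last step once the standard state is set aside, about -0.6 in the first reaction and about -0.2 kcal/mol in the second, is the low modes' treatment after Grimme.

The second reaction's barrier is the higher by 1.9 kcal/mol in electronic energy and the lower by 1.9 kcal/mol in free energy (low modes after Grimme, 1 M): the two have changed places. Zero-point energy changes the first reaction's barrier less the second's by +3.1, the step to enthalpy by -0.4, the step to free energy by +1.4 and the last step by -0.3 kcal/mol: +3.8 kcal/mol in all, from -1.9 kcal/mol in electronic energy to +1.9 kcal/mol in free energy (low modes after Grimme, 1 M); a plus raises the first reaction's barrier against the second's. No other step moves the gap as far as zero-point energy does; that step leads in 81 of every 100 pairs of this kind (a hydrogen at the changing bonds in one reaction alone; both from one molecule to more than one) drawn as this one is, computed alike, in which one step leads at all. Adding zero-point energy moves the second reaction's barrier by -4.5 and the first reaction's by -1.4 kcal/mol: the second reaction's step is the lower by 3.1 kcal/mol.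

N11-H11 sits at the open end of the hydrazine unit in the reactant of the second reaction, on the terminal nitrogen N11. In the optimised structures, the first reaction has nine modes above 2,500 cm-1 in the reactant and nine at the saddle point; the second has ten and nine; in both the first count equals the number of bonds to hydrogen atoms; the second reaction has one such mode fewer at its saddle point and one bond to hydrogen that breaks, N11-H11; the first reaction has none fewer and none that breaks. For the bonds to hydrogen and for everything else, of the two zero-point steps the modes above 2,500 cm-1 give -0.4 in the first reaction and -4.7 kcal/mol in the second, 4.3 kcal/mol apart, the lower in the second reaction; all other modes together give -1.0 in the first and +0.2 kcal/mol in the second. For the amide and the hydrazino acid, as in 82 of 100 pairs of this kind, the reaction with a hydrogen among the atoms whose bonds form or break has the lower zero-point step; this share is counted over all pairs of the kind, and asks only which zero-point step is the lower. The modes above 2,500 cm-1 are the stretches of the bonds to hydrogen; in the second reaction the hydrogen whose bond breaks has no such stretch at the saddle point, and that stretch's zero-point energy comes off the barrier; the modes above 2,500 cm-1 put 4.3 kcal/mol between the two zero-point steps, and all other modes together take back 1.2 kcal/mol of it.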